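`C/[N:5]=[C:6](\C)[O:8][C:4](=O)c1ccc(C#N)cc1`

We start with N5-C4 and O8-C4, the bonds that have to be made and broken in `C/[N:5]=[C:6](\C)[O:8][C:4](=O)c1ccc(C#N)cc1>>C[N:5]([C:6](C)=[O:8])[C:4](=O)c1ccc(C#N)cc1`. N5-C4 forms. O8-C4 breaks. Let us read the left-hand structure slowly. C4 is a carbonyl carbon carrying the ring with the cyano group, and it is attached through O8 to C6. C6 carries a methyl group and a double bond to N5, and N5 carries the other methyl group. So the acyl carbon C4 moves from O8 to N5, within one molecule. In the same step C6-O8 rises to a double bond, and C6-N5 drops to a single bond. On the right-hand side N5 holds three carbons: C4, C6 and its methyl carbon.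

The step drawn here, read from left to right, is a Mumm rearrangement.

Now, what do we mean when we say the barrier of this step? How high is the saddle point between these two structures, and which number do we write beside it? How far does that number move as we go from one kind of energy to the next?

What follows is electronic energy at ωB97M-V/def2-TZVP on geometries from B3LYP-D3(BJ)/def2-SVP in the gas phase wherever nothing else is named, with each barrier counted from the reactant at its lowest located minimum. The calculation gives this step a 21.2 kcal/mol barrier in electronic energy above the reactant at its lowest located minimum at ωB97M-V/def2-TZVP//B3LYP-D3(BJ)/def2-SVP in the gas phase.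

We take the kinds of energy one at a time, for this one saddle point. With zero-point energy counted in, we write a 20.1 kcal/mol barrier in electronic energy with zero-point energy above the reactant at its lowest located minimum at ωB97M-V/def2-TZVP//B3LYP-D3(BJ)/def2-SVP in the gas phase. Enthalpy is next on the board, and there the step has a 20.0 kcal/mol barrier in enthalpy above the reactant at its lowest located minimum at ωB97M-V/def2-TZVP//B3LYP-D3(BJ)/def2-SVP in the gas phase. Moving on to free energy, we arrive at a 20.3 kcal/mol barrier in free energy (harmonic, 1 atm) above the reactant at its lowest located minimum at ωB97M-V/def2-TZVP//B3LYP-D3(BJ)/def2-SVP in the gas phase. Going from electronic energy to free energy (harmonic, 1 atm) at B3LYP-D3(BJ)/def2-SVP in the gas phase moves the barrier, counted from the reactant at its lowest located minimum, by 0.9 kcal/mol, which counts as about the same. Then we change the treatment of the low modes, and the step carries a 20.3 kcal/mol barrier in free energy (low modes after Grimme, 1 atm) above the reactant at its lowest located minimum at ωB97M-V/def2-TZVP//B3LYP-D3(BJ)/def2-SVP in the gas phase.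

One choice remains on the board. The standard state of a free energy for a dissolved species is the reference concentration at which that free energy is quoted. Taking that reference, we write a 20.3 kcal/mol barrier in free energy (low modes after Grimme, 1 M) above the reactant at its lowest located minimum at ωB97M-V/def2-TZVP//B3LYP-D3(BJ)/def2-SVP in the gas phase.

Where does the step lead? The step has a reaction energy in electronic energy between the minima at the two ends of the path at B3LYP-D3(BJ)/def2-SVP in the gas phase that comes to -17.0 kcal/mol. We also note a reaction energy in electronic energy between the minima at the two ends of the path at ωB97M-V/def2-TZVP//B3LYP-D3(BJ)/def2-SVP in the gas phase that comes to -15.5 kcal/mol.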